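`C[C:5](C)=[N+:8]=[N-:9].C[N:2]=[CH2:3]`

The reacting atoms form a ring of five atoms at the saddle point: C5, N8, N9, N2 and C3. Which molecules bring these atoms? The step as drawn is `C[C:5](C)=[N+:8]=[N-:9].C[N:2]=[CH2:3]>>C[C:5]1(C)[N:8]=[N:9][N:2](C)[CH2:3]1`. The step drawn here, read from left to right, is a 1,3-dipolar cycloaddition of a diazo compound to an imine.

What does each molecule bring to the ring? The diazo compound `C[C:5](C)=[N+:8]=[N-:9]` brings a chain of three atoms, C5, N8 and N9, with two double bonds along it. N8 carries a formal positive charge and N9 a formal negative charge. The imine `[CH2:3]=[N:2]C` brings two atoms, N2 and C3, joined by a double bond, and it carries no formal charge.

What sits on the reacting atoms? C5 bears two methyl groups and no hydrogen. N8 and N9 bear no group: N8 stands in the middle of the chain, and N9 is its bare end. C3 is a methylene end with two hydrogens. N2 bears one methyl group. The one group on the imine therefore stands on its nitrogen, and its carbon has hydrogens alone.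

Which bonds form? Two bonds form, and each joins an end of the chain to an atom of the imine. C5-C3 is a new bond between the two carbons. N9-N2 is a new bond between two nitrogens. No bond breaks as drawn.

Which bonds change as drawn, beyond these two? C5-N8 drops to a single bond. C3-N2 drops to a single bond. N8-N9 is drawn double on both sides of the arrow. The formal charges on N8 and N9 are gone from the drawn product.

What stands at the end of the step? The product is `C[N:2]1[CH2:3][C:5](C)(C)[N:8]=[N:9]1`, a neutral ring. C5 is bonded there to N8, to C3 and to its two methyl groups. C3 keeps its two hydrogens and is bonded to C5 and N2. N2 is bonded to C3, to N9 and to its methyl group. The three nitrogen atoms N8, N9 and N2 stand in a row, and the two carbons C5 and C3 close the ring between its ends.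

Energies are electronic, at B3LYP-D3(BJ)/def2-SVP in the gas phase, counted from the complex of the two partners; how far a bond has come means the share made of its change in Wiberg bond order between the path's two ends. 17.5 kcal/mol is the barrier, -26.2 kcal/mol the reaction energy. The saddle point in numbers: C5-C3 2.10 Å (bond order 0.42) and N9-N2 2.22 Å (bond order 0.29).

The 53 steps of its class, computed alike, have a median of 37% for how far the two forming bonds have come at the saddle point, and eight of ten lie between 33% and 41%; here it is 34% on the mean: this step lies at the lower edge of that span, within a point of its end. These steps split at their median reaction energy, -14.6 kcal/mol: the more downhill half has its saddle points at a median of 34%, the other half at 40%: in this class the bonds have come less far at the saddle points of the more downhill steps; this step is of the more downhill half. Beside two other classes computed alike, from the most downhill on, each with its median reaction energy and the median of how far the bonds have come at its saddle points: 88 steps of the kind an allylboration of an aldehyde: -35.9 kcal/mol, 38%; this step's own class, 53 steps: -14.6 kcal/mol, 37%; 495 steps of the kind a cheletropic loss of sulfur dioxide from a 3-sulfolene to a diene: +1.0 kcal/mol, 54%. In 60 of every 100 steps of this step's class the bond that stands in C5-C3's place is further along at the saddle point than the one in N9-N2's, in 0 the other way round; in 40 the two are level or no call can be made; in this step C5-C3 is the further along. Eight of ten or more of the steps of this step's class keep within 4 points of its median; allow for as much on a next step of the class; less far the more downhill that next step is. At the more reliable ωB97M-V/def2-TZVP the median reaction energy for the cheletropic loss of sulfur dioxide from a 3-sulfolene to a diene would be about +14 kcal/mol in place of +1.0 kcal/mol.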